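`CC(C)(C)C(=O)[C@H]1C[C@H:5]2[N:4]=[N:8][C@@H:1]1[CH:2]=[N:3]2`

Notes for later, so I can rebuild this one from the drawing alone. C5 carries N4, N3 and a methylene group. C1 carries N8, the imine carbon C2 and the ring carbon with the tert-butyl ketone, and that ring carbon sits next to the methylene. The azo unit of N4 and N8 bridges C1 and C5, and C2 and N3 form the imine in a second bridge.

The step as drawn: `CC(C)(C)C(=O)[C@H]1C[C@H:5]2[N:4]=[N:8][C@@H:1]1[CH:2]=[N:3]2>>CC(C)(C)C(=O)[C@H]1C[CH:5]=[N:3][CH:2]=[CH:1]1.[N:8]#[N:4]`.

As drawn, from left to right, this step is a retro-Diels-Alder loss of dinitrogen from the bicyclic adduct of an azine and an alkene.

Two bonds break, C1-N8 and N4-C5. N8-N4 rises to a triple bond and leaves as dinitrogen. In the ring that stays, C5-N3 rises to a double bond, N3-C2 drops to a single bond, and C1-C2 rises to a double bond.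

From the structures one would expect this loss of dinitrogen to be strongly downhill, and the forecaster reasoned that the transition state should therefore come early. The forecaster expected a single transition state on a path in one stage. It reasoned that the imine already in place should accept conjugation and so ease the barrier. The two breaking bonds should differ. The forecaster assumed that the lone pair on N3 would feed electron density into C5 as N4-C5 loosened, which is probably mistaken, as that lone pair lies in the plane of the imine and is poorly aligned with the breaking bond. C1 was thought to get less support from its neighbours. The forecaster concluded that N4-C5 would change before C1-N8.

Conventions for these notes, once: barriers are counted from the minimum at the reactant end of the path; unless something else is named they are given in electronic energy, in the gas phase, at B3LYP-D3(BJ)/def2-SVP. Also, by bond order is meant the Wiberg bond order in the IAO basis.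

The bonds to look at are C1-N8 and N4-C5. 2% into the stretch of the path in which the bonds change, the electronic energy at B3LYP-D3(BJ)/def2-SVP in the gas phase stands at 1.4 kcal/mol above the minimum at the reactant end of the path; C1-N8 is 1.59 Å long (bond order 0.87), N4-C5 is 1.56 Å long (0.88).

Where does the transition state lie? The transition state comes at 27% of the stretch of the path in which the bonds change. Same two bonds there: 27% into the stretch of the path in which the bonds change, the electronic energy at B3LYP-D3(BJ)/def2-SVP in the gas phase stands at 7.7 kcal/mol above the minimum at the reactant end of the path; C1-N8 is 1.87 Å long (bond order 0.55), N4-C5 is 1.78 Å long (0.60). The blind forecast that the transition state would be early holds: judged by how far the bond changes have come at the transition state, 38% on average (under 40% early, over 60% late), the transition state is early; the per cent of the stretch says where it lies on the way, which is another measure.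

How high is the saddle point? The calculation gives a barrier of 11.0 kcal/mol in electronic energy above the minimum at the reactant end of the path at ωB97M-V/def2-TZVP//B3LYP-D3(BJ)/def2-SVP in the gas phase. Next to that stands a barrier of 7.7 kcal/mol in electronic energy above the minimum at the reactant end of the path at B3LYP-D3(BJ)/def2-SVP in the gas phase. The blind forecast of 22.0 kcal/mol for the barrier in electronic energy above the minimum at the reactant end of the path at B3LYP-D3(BJ)/def2-SVP in the gas phase came out 14.3 kcal/mol too high.

Do C1-N8 and N4-C5 change together or one after the other? C1-N8 reaches half of its change at 33% of the stretch of the path in which the bonds change, and N4-C5 reaches half of its change at 36% of that stretch. The blind forecast that N4-C5 would change before C1-N8 along the path stays open: the calculation does not settle it. For the shape of the path, the forecast that the path would run in one stage holds: along the path the bonds change in one stage.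

Once more C1-N8 and N4-C5: 99% into the stretch of the path in which the bonds change, the electronic energy at B3LYP-D3(BJ)/def2-SVP in the gas phase stands at 22.0 kcal/mol below the minimum at the reactant end of the path; C1-N8 is 2.54 Å long (bond order 0.05), N4-C5 is 2.49 Å long (0.05). At 99% of that stretch the path is not yet at its end: the energy there lies 11.7 kcal/mol above the minimum at the product end of the path. The step has a -33.7 kcal/mol reaction energy in electronic energy between the minima at the two ends of the path at B3LYP-D3(BJ)/def2-SVP in the gas phase.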